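`c1(n[nH]c2[CH2:3][N:1]([C:4]([C@H:6](c3ccccc3)O)=[O:2])[CH2:5]c12)NC(=O)c1ccc(cc1)C`

A: Take the groups beside C4-N1 in this drawing: `c1(n[nH]c2[CH2:3][N:1]([C:4]([C@H:6](c3ccccc3)O)=[O:2])[CH2:5]c12)NC(=O)c1ccc(cc1)C`.

B: N1 carries the methylenes C3 and C5 of a five-membered ring fused to a pyrazole. C4 carries O2 and C6, and C6 bears a hydroxyl and a phenyl ring.

A: C5 hangs on the pyrazole carbon beside the one holding the methylbenzamide group, and C3 hangs on the pyrazole carbon beside the ring nitrogen with its hydrogen.

B: What motion are we following?

A: What happens here is a turn around the bond from carbon to nitrogen in a tertiary amide.

B: Where do the numbers come from?

A: The source of energies and geometries is OrbMol v2, a neural network potential.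

B: The forecaster saw only the drawing and the motion. It reasoned that C3 and C5 were small and tied back by the ring, so the acyl group met little crowding in either planar form. That left the resonance between the nitrogen lone pair and the carbonyl as the main source of the barrier. It weighed the firm hold of that resonance in five-membered ring amides against a faint withdrawal by the nearby unsaturated ring and the absence of any gas-phase stabilisation of the polar planar form, and it settled on the middle of the usual tertiary amide range. It thought the hydroxyl on C6 could lean toward the nitrogen lone pair at the top and donate a hydrogen bond, trimming the barrier a little. That hydroxyl could also bond to O2 at the outset and at the finish, so it did not separate the two rotamers. The rotamers, it judged, differed only in which methylene faced O2, a remote and weak difference worth only a sliver of energy. Finally, it pictured the axis stretching to an almost single bond at the top.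

A: What did the atoms around the axis do?

B: C3 and C5 trade places: C3 is on the side of O2 at the outset, C5 at the finish. At the top the torsion angle O2-C4-N1-C5 comes to 66°; it is about 175° at the outset and about 0° at the finish. At the top the dihedral angle O2-C4-N1-C3 comes to -62°; it is about 0° at the outset and about 180° at the finish. At the top both groups on N1 lean toward O2, one on each face of the carbonyl plane.

A: And the bonds?

B: C4-N1 is 1.34 Å at the outset, 1.42 Å at the top and 1.34 Å at the finish. C4-O2 is 1.23 Å at the outset, 1.21 Å at the top and 1.23 Å at the finish. C4-C6 is 1.52 Å at the top, against 1.54 Å at the outset and 1.54 Å at the finish. The angle sum at N1 reads about 340° at the top, against 360° at the outset and 360° at the finish. The guess for the axis at the transition state, 1.44 Å, ended up 0.02 Å too long.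

A: What was the network trained to reproduce?

B: The potential imitates ωB97M-V with def2-TZVPD.

A: How high is the climb?

B: Gas-phase electronic energy is meant, counted from the starting minimum. The path crosses a saddle point 18.9 kcal/mol above the start. The path started from one starting conformer. The guess for the barrier, 16.5 kcal/mol, ended up 2.4 kcal/mol too low.

A: How do the two ends compare?

B: The second minimum sits 1.8 kcal/mol above the first. On end minus start the forecaster gave 0.3 kcal/mol, which is 1.5 kcal/mol too low. The finish sits behind a barrier of 17.1 kcal/mol for the way back.

A: Was any other route over the top explored?

B: Just one of the two ways over the top was computed.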